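Start from the frontier orbital energies of the two molecules in `O=C1CC[N+:9](=[CH2:3])[N-:5]1.C/[N:4]=[CH:8]/CC(F)F>>C[N:4]1[CH2:3][N:9]2CCC(=O)[N:5]2[C@H:8]1CC(F)F`. Partner A is `[CH2:3]=[N+:9]1CCC(=O)[N-:5]1`, which bears C3, N5 and N9, and partner B is `C/[N:4]=[CH:8]/CC(F)F`, which bears N4 and C8. Partner A has the HOMO of partner A at -6.2 eV at B3LYP-D3(BJ)/def2-SVP and the LUMO of partner A at -1.7 eV at B3LYP-D3(BJ)/def2-SVP. Partner B has the HOMO of partner B at -7.1 eV at B3LYP-D3(BJ)/def2-SVP and the LUMO of partner B at -0.5 eV at B3LYP-D3(BJ)/def2-SVP. Which pairing of filled and empty frontier orbital has the narrower gap? The gap from the HOMO of partner A to the LUMO of partner B at B3LYP-D3(BJ)/def2-SVP, 5.7 eV, is larger than the gap from the HOMO of partner B to the LUMO of partner A at B3LYP-D3(BJ)/def2-SVP, 5.4 eV.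

As drawn, from left to right, this step is a 1,3-dipolar cycloaddition of an azomethine imine to an imine.

Now the drawn structures. C3 is a methylene end bound to N9, which is formally positive; N5, formally negative, carries the ring's carbonyl group. On the other molecule, N4 bears a methyl group and C8 a difluoroethyl chain. Two bonds form: C3-N4 and N5-C8. C3-N9 drops to a single bond, and N4-C8 drops to a single bond. How long are the forming bonds at the saddle point, how far has each come, and where between reactant and product does that leave it?

The optimised structure, exo in shape, has a single imaginary frequency of 423i cm-1 and C3-N4 at 1.98 Å and N5-C8 at 2.11 Å at the transition state. The finished ring has C3-N4 measuring 1.45 Å at the product end of the path and N5-C8 measuring 1.46 Å. For the bond orders, a note: the bond orders are of Wiberg's kind, in the IAO basis and the charges are IAO charges, at B3LYP-D3(BJ)/def2-SVP. The calculation finds a C3-N4 bond order of 0.46 at the transition state and an N5-C8 bond order of 0.38. C3-N4 stands at 46% of its change in bond order, and N5-C8 stands at 39% of its change in bond order. This is a central transition state, and along the path the bonds change in one stage.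

What does it cost to bend each partner into shape? Unless something else is named, an energy here is a free energy (low modes after Grimme, 1 M) at ωB97M-V/def2-TZVP on geometries from B3LYP-D3(BJ)/def2-SVP in the gas phase and a barrier is counted from the complex of the two partners. The electronic distortion energy of partner A at B3LYP-D3(BJ)/def2-SVP in the gas phase, 17.8 kcal/mol, is larger than that of partner B, 10.8 kcal/mol. Against that stands an electronic interaction energy of -21.1 kcal/mol between the two distorted partners at the transition state at B3LYP-D3(BJ)/def2-SVP in the gas phase.

How high is the climb? The calculation gives a barrier that comes to 21.8 kcal/mol above the complex of the two partners, in free energy (low modes after Grimme, 1 M) at ωB97M-V/def2-TZVP//B3LYP-D3(BJ)/def2-SVP in the gas phase. And where does the step end? The path closes with a reaction energy that comes to -20.7 kcal/mol between the minima at the two ends of the path, in free energy (low modes after Grimme, 1 M) at ωB97M-V/def2-TZVP//B3LYP-D3(BJ)/def2-SVP in the gas phase.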